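The question is how the step `CC[CH:2]=[N+:9]=[N-:7].C[C:1]#[CH:4]>>CC[C@H:2]1[N:9]=[N:7][C:1](C)=[CH:4]1` runs, bond by bond, and how high its barrier is.

An ethyl group sits on C2, the carbon end of the diazo unit, and C2 also bears one hydrogen. N9 is the central nitrogen, with the formal positive charge, and N7 is the terminal nitrogen, with the formal negative charge. A methyl group sits on C1 of the triple bond, and C4 bears one hydrogen. As drawn, from left to right, this step is a 1,3-dipolar cycloaddition of a diazo compound to an alkyne. Partner A is `CC[CH:2]=[N+:9]=[N-:7]`, which bears C2, N7 and N9, and partner B is `[CH:4]#[C:1]C`, which bears C1 and C4.

The drawn product is a ring of five atoms: C2, N9, N7, C1 and C4. C2-C4 and N7-C1 form as new bonds. C2-N9 drops to a single bond, and the C4-C1 triple bond becomes a double bond.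

The forecaster reasoned that the ethyl group on C2 would raise the occupied orbital of the dipole and ease attack on the alkyne. It reasoned that the methyl group on C1 would raise the empty orbital of the alkyne and slightly slow that same interaction. The net barrier should then lie close to that of the parent pair. The forecaster judged C2 to be the nucleophilic end of the dipole and C4 the more electrophilic end of the alkyne, though the latter is probably mistaken, since the methyl group on C1 makes C4 the more electron-rich end. In the forecaster's view, the C2-C4 contact should therefore develop first and be the shorter at the transition state. The N7-C1 contact would lag and stay longer. Measured as fractional progress in bond order, C2-C4 should be the more advanced of the two.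

The saddle point comes next. The optimised structure has 2.23 Å for C2-C4 and 2.40 Å for N7-C1 at the transition state. The forecast of 2.22 Å for C2-C4 proved 0.01 Å too short, which counts as a hit. The forecast of 2.52 Å for N7-C1 proved 0.12 Å too long, which counts as a hit. At the other end of the path stand a C2-C4 distance of 1.49 Å at the product end of the path and an N7-C1 distance of 1.44 Å. The path runs in one stage.

How far has each bond come? The charges are IAO charges and the bond orders are of Wiberg's kind, in the IAO basis, at B3LYP-D3(BJ)/def2-SVP. C2-C4 has made 30% of its change in bond order at the transition state, and N7-C1 has made 21% of its change in bond order. Now the relative progress of the two forming bonds. The blind forecast that C2-C4 would be further along than N7-C1 at the transition state has the numbers leaning in its favour: they put C2-C4 ahead, though not by enough on every measure for a firm call. The bonds within the partners stand at a bond order of 1.31 for C2-N9 at the transition state, a bond order of 2.58 for C4-C1 and a bond order of 2.28 for N9-N7. On average the two forming bonds stand at 25% of their change in bond order, and this is an early transition state.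

Which partner gives electrons? Partner A has given up 0.09 e of charge at the transition state, and partner B has taken up 0.09 e of charge at the transition state.

Energies are the remaining part of the answer: the level is ωB97M-V/def2-TZVP//B3LYP-D3(BJ)/def2-SVP in the gas phase, the energies are given in electronic energy and a barrier is counted from the separated molecules, unless something else is named. What does it cost to bend each partner into shape? The electronic distortion energy of partner A at B3LYP-D3(BJ)/def2-SVP in the gas phase, 15.4 kcal/mol, is larger than that of partner B, 8.2 kcal/mol. Once bent, the partners meet with an electronic interaction energy of -11.8 kcal/mol between the two distorted partners at the transition state at B3LYP-D3(BJ)/def2-SVP in the gas phase.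

How high is the barrier? The calculation gives a 15.3 kcal/mol barrier above the separated molecules, in electronic energy at ωB97M-V/def2-TZVP//B3LYP-D3(BJ)/def2-SVP in the gas phase. The blind forecast of 13.0 kcal/mol for the barrier in electronic energy above the separated molecules at ωB97M-V/def2-TZVP//B3LYP-D3(BJ)/def2-SVP in the gas phase proved 2.3 kcal/mol too low. Where does the step end? The ring closes with a reaction energy that comes to -58.9 kcal/mol between the separate, relaxed molecules of the two sides, in electronic energy at ωB97M-V/def2-TZVP//B3LYP-D3(BJ)/def2-SVP in the gas phase.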